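Trust nothing yet but the drawing: `c1ccc([CH:6]=[N+:8]=[N-:5])cc1.CS[C:4]#[C:9]C>>CS[C:4]1=[C:9](C)[C@H:6](c2ccccc2)[N:8]=[N:5]1`. C6 carries a phenyl ring and one hydrogen and is bonded to N8, and N8 is bonded to the terminal N5. N8 bears the formal positive charge, N5 the formal negative one. In the other partner, C4 carries a methylthio group, C9 carries a methyl group, and the two are joined by a triple bond. As drawn, from left to right, this step is a 1,3-dipolar cycloaddition of a diazo compound to an alkyne.

Read the right-hand side with the same care. Two bonds form, C6-C9 and N5-C4. So C9, the carbon with the methyl group, ends up bonded to the carbon with the phenyl ring, and C4, the carbon with the methylthio group, ends up bonded to nitrogen. The product as drawn holds a ring of five atoms. That ring carries all three groups: the phenyl ring on C6, the methyl group on C9, the methylthio group on C4. The other ring atoms, N5 and N8, carry no group. C6-N8 drops to a single bond. C4-C9 is drawn triple on the left and double on the right. N5-N8 is drawn double on both sides.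

For the path itself, only the calculation can speak. Bond orders are Wiberg bond orders in the IAO basis and charges are IAO charges. What follows is electronic energy at B3LYP-D3(BJ)/def2-SVP in the gas phase, with each barrier counted from the complex of the two partners, wherever nothing else is named.

How far apart do C6 and C9 stand on the climb, and how far N5 and C4? 26% into the stretch of the path in which the bonds change, the electronic energy at B3LYP-D3(BJ)/def2-SVP in the gas phase stands at 18.8 kcal/mol above the complex of the two partners; C6-C9 is 2.31 Å long (bond order 0.23), N5-C4 is 2.38 Å long (0.18).

And the top of that climb: how high is it? At the top stands a barrier that comes to 19.3 kcal/mol above the complex of the two partners, in electronic energy at B3LYP-D3(BJ)/def2-SVP in the gas phase. Beside it stands a barrier that comes to 20.9 kcal/mol above the complex of the two partners, in electronic energy at ωB97M-V/def2-TZVP//B3LYP-D3(BJ)/def2-SVP in the gas phase.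

Where does that transition state lie in the stretch? 32% of the stretch of the path in which the bonds change lies before the transition state. How far have the two forming bonds come there? The two forming bonds have made 27% of their change in bond order at the transition state, on average: by that measure (under 40% early, over 60% late) it is early; where it lies on the way, in per cent of the stretch, is another measure. The path runs in one stage.

Now back to the atoms. C6-C9 and N5-C4 were the bonds to form; what do they measure on the other side of the barrier? 98% into the stretch of the path in which the bonds change, the electronic energy at B3LYP-D3(BJ)/def2-SVP in the gas phase stands at 27.6 kcal/mol below the complex of the two partners; C6-C9 is 1.55 Å long (bond order 0.96), N5-C4 is 1.57 Å long (0.97). The path goes on beyond the point at 98% of that stretch: the energy there is still 11.2 kcal/mol above the minimum at the product end of the path. The calculation gives a reaction energy of -38.8 kcal/mol between the minima at the two ends of the path, in electronic energy at B3LYP-D3(BJ)/def2-SVP in the gas phase.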